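A student asks: how tall is the wall when these rings swing past each other? Let us start with the drawing and walk along it.

`c1[cH:10][c:8](-[c:9]2[c:7](cc(c[cH:5]2)[C@@H](C(O)=O)C)[Cl:1])[c:2]([F:3])cc1-c1nc(C(N)=O)c(nc1C)C`

Begin at the pyrazine end. That ring carries a pair of methyl groups and a primary amide, and its remaining carbon is bonded to a benzene ring. Cross that ring to the carbon opposite the attachment and you reach C8. C8 is bonded to C9, which belongs to a further benzene ring, and opposite C9 this ring holds a propanoic acid side chain, attached through its chiral carbon. The moving part is C9-C8, the bond joining the benzene rings.

The motion is the passage of two joined aromatic rings through one plane. Around C9-C8, C5 bears a hydrogen, C7 bears a chlorine, C10 bears a hydrogen and C2 bears a fluorine. The structures and energies were computed with a neural network potential named OrbMol v2. Going through the plane brings C7 past C10 and C5 past C2. Only this passage was computed, not the one that brings C7 past C2.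

The forecaster, given only the drawing and the motion, reasoned that the halogens stayed on opposite sides in this flat form, the gentler of the flat arrangements, with each pressing on a hydrogen instead of on its partner. The forecaster judged that the large chlorine Cl1, pushing against H10, supplied most of the strain and forced the central bond to stretch and the angles at C8 and C9 to splay. It treated the fluorine F3 as a minor penalty, partly softened by a weak attraction to the polarised H5. It also reasoned that overlap between the rings returned in the flat form and offset some of the repulsion. It then built its barrier from that of a plain biaryl, added both contacts, and allowed for relaxation. It set aside the pyrazine, the acid side chain and the methyl groups as distant, expecting only slight electronic tuning and gas-phase relaxation. For the starting twist, it reasoned that the chlorine pushed the rings beyond the angle of a plain biaryl, while the absence of a second large group held them back.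

Now open the calculation and take the geometry first. The potential was trained to match ωB97M-V/def2-TZVPD. At the start the angle between the two ring planes is about 60°, at the transition state 0°, at the end about 60°. The forecast of 56° for the twist at the start was about 4° too narrow. The torsion C7-C9-C8-C2 is 180° in the transition state.

Next, follow the atoms as they pass each other. At the saddle point, where C7 meets C10, Cl1···H10 is down to 2.24 Å. Where C5 passes C2, the nearest approach is H5···F3 at 1.92 Å. C9-C8 stands at 1.51 Å at the transition state, against 1.48 Å at the start and 1.48 Å at the end. The angle C5-C9-C8 stays at 120° throughout.

That brings us to the student's wall. Barriers count from the starting form, as gas-phase electronic energy. The passage costs a barrier of 11.1 kcal/mol. The path was traced from a single starting conformer. The end lies at 0.0 kcal/mol against the start, which counts as level. On the barrier the forecaster named 5.5 kcal/mol, which is 5.6 kcal/mol too low.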